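Two bonds have to form and one has to break in `C1COC(C[C:7]#[CH:5])O1.C[BH:9]C>>C[B:9](C)[C:7](CC1OCCO1)=[CH2:5]`: C7-B9 and C5-H9 are the new bonds, and B9-H9 is lost. In `C[BH:9]C` the boron atom B9 carries two methyl groups and the hydrogen H9. That hydrogen has to end up on C5, the terminal carbon of the alkyne `[CH:5]#[C:7]CC1OCCO1`, and B9 has to end up on C7, the inner alkyne carbon, which carries the methylene group. C7-C5 is drawn triple on the left and double in `[CH2:5]=[C:7](CC1OCCO1)[B:9](C)C`, where C5 is a methylene end. The five-membered ring with its two oxygen atoms is drawn alike on both sides, and the methylene group links it to C7.

The step drawn here, read from left to right, is a hydroboration of an alkyne by a free monomeric borane, boron and hydrogen adding to one side over four centres.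

The saddle point and the minima on both sides were optimised at B3LYP-D3(BJ)/def2-SVP, and each other level below is a single point on those geometries. Two questions are open. How high is the barrier at each of these levels? And how much of the figure depends on the place from which it is counted?

Unless something else is named, an energy here is an electronic energy at B3LYP-D3(BJ)/def2-SVP in the gas phase and a barrier is counted from the separated molecules. Reaching the saddle point from `C#CCC1OCCO1` and `CBC` costs a barrier of 0.8 kcal/mol at B3LYP-D3(BJ)/def2-SVP in the gas phase, in electronic energy, above the separated molecules. With the basis set exchanged, the calculation gives a barrier of 4.6 kcal/mol at B3LYP-D3(BJ)/def2-TZVP//B3LYP-D3(BJ)/def2-SVP in the gas phase, in electronic energy, above the separated molecules. A third level, with a functional and a basis set of its own, puts the step at a barrier of 2.5 kcal/mol at M06-2X/6-311+G(d,p)//B3LYP-D3(BJ)/def2-SVP in the gas phase, in electronic energy, above the separated molecules.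

Now the other end of the path, the product against the two starting molecules. Formation of `C=C(CC1OCCO1)B(C)C` comes with a -53.9 kcal/mol reaction energy at B3LYP-D3(BJ)/def2-SVP in the gas phase, in electronic energy, between the separate, relaxed molecules of the two sides. For the same change the level with the exchanged basis set has a -48.6 kcal/mol reaction energy at B3LYP-D3(BJ)/def2-TZVP//B3LYP-D3(BJ)/def2-SVP in the gas phase, in electronic energy, between the separate, relaxed molecules of the two sides. The third level has a -49.3 kcal/mol reaction energy at M06-2X/6-311+G(d,p)//B3LYP-D3(BJ)/def2-SVP in the gas phase, in electronic energy, between the separate, relaxed molecules of the two sides.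

How far does each single point stand from the geometry's own level? With B3LYP-D3(BJ)/def2-SVP as the reference, B3LYP-D3(BJ)/def2-TZVP//B3LYP-D3(BJ)/def2-SVP gives a barrier, counted from the separated molecules, that is 3.8 kcal/mol higher, in electronic energy in the gas phase. In the same way, with B3LYP-D3(BJ)/def2-SVP as the reference, M06-2X/6-311+G(d,p)//B3LYP-D3(BJ)/def2-SVP gives a barrier, counted from the separated molecules, that is 1.7 kcal/mol higher, in electronic energy in the gas phase.

The remaining question concerns the starting point. The two partners also form a complex on the way to the saddle point, and that minimum offers a second place to count from. There the step shows a barrier of 5.2 kcal/mol at B3LYP-D3(BJ)/def2-SVP in the gas phase, in electronic energy, above the complex of the two partners. Counted from the complex of the two partners the barrier in electronic energy at B3LYP-D3(BJ)/def2-SVP in the gas phase is 4.4 kcal/mol higher than counted from the separated molecules. The depth of the complex is no sharp number here: in a double-zeta basis close partners borrow each other's basis functions, and that lowers both the complex and the transition state by a few kcal/mol against the separated molecules.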